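The bonds that have to be made and broken are read off the atom labels of the drawn reaction `Br[C:3]([CH:2]=[CH2:5])=[CH2:8].O=C1C=C(Cl)C(=O)[CH:7]=[CH:9]1>>O=C1C=C(Cl)C(=O)[C@@H:7]2[CH2:8][C:3](Br)=[CH:2][CH2:5][C@H:9]12`. As drawn, from left to right, this step is a Diels-Alder reaction. The new bonds are C5-C9 and C8-C7, and each joins a carbon of one reactant to a carbon of the other. The diene `[CH2:5]=[CH:2][C:3](=[CH2:8])Br` is a bromobutadiene, a chain of four carbons running C8, C3, C2, C5. C8 and C5 are its two methylene ends, C3 bears the bromine and C2 bears one hydrogen. The dienophile `O=C1[CH:9]=[CH:7]C(=O)C(Cl)=C1` is a chlorobenzoquinone, and its reacting double bond is C9-C7. C9 and C7 each bear one hydrogen and each is attached to a carbonyl carbon. The chlorine stands on the other ring double bond, on the carbon next to the carbonyl carbon attached to C7. On the product side, C5-C2 drops to a single bond, C3-C8 drops to a single bond and C9-C7 drops to a single bond. C2-C3 rises to a double bond, and the bromine on C3 now stands on that double bond. The product `O=C1C=C(Cl)C(=O)[C@@H:7]2[CH2:8][C:3](Br)=[CH:2][CH2:5][C@H:9]12` is one bicyclic molecule: the new six-membered ring runs C7, C8, C3, C2, C5, C9 and shares C9-C7 with the dione ring. C7 and C9 are drawn as stereocentres. Each reaction energy is taken between the separate, relaxed molecules of the two sides; the energies are electronic, in the gas phase; only the level of the energy changes: the geometries are those of B3LYP-D3(BJ)/def2-SVP. From B3LYP/def2-SVP to B3LYP-D3(BJ)/def2-SVP this step's reaction energy goes from -35.5 kcal/mol to -44.7 kcal/mol; that is a shift of -9.2 kcal/mol. Among the 4,069 steps counted for this class, the shift has a median of -9.3 kcal/mol, eight of ten from -11.3 kcal/mol to -7.7 kcal/mol; among those counted, this step lies inside that span. Given a further step of the class, take 9.3 kcal/mol off the value at B3LYP/def2-SVP, and the result estimates its reaction energy at B3LYP-D3(BJ)/def2-SVP, give or take 2.0 kcal/mol (how far the span above reaches from its median); such a margin covers the move from one level to the other and says nothing of the error left at the second. For this step the rule yields -35.5 kcal/mol less 9.3 kcal/mol, that is -44.8 kcal/mol, where B3LYP-D3(BJ)/def2-SVP gives -44.7 kcal/mol; the difference, 0.1 kcal/mol, is inside the margin.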